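`C[CH:5]=[N+:4]=[N-:8].CC[C:7](C)=[CH2:6]`

Two molecules, one new ring. The forecaster reasoned that the diazo carbon should be the nucleophilic end of its partner. It reasoned that the main orbital interaction would therefore run from the occupied orbital of the diazo compound into the empty orbital of the alkene. The forecaster thought the alkyl groups on the alkene would weaken that interaction, so the barrier should sit on the high side. It reasoned that the methyl group on C5 and the methyl and ethyl groups on C7 would push the barrier up again. The forecaster argued that bringing two molecules into one rigid cyclic arrangement should add to the free-energy cost. On the geometry, the forecaster expected the carbon-carbon contact to stay long, and it expected the nitrogen-carbon contact at the open methylene end to be the shorter one. The forecaster judged that the reaction would release free energy while the new bonds would still be long at the top, and it concluded that the transition state should be central.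

Now I go through it myself, step by step. I start with names: partner A is `C[CH:5]=[N+:4]=[N-:8]`, which bears N4, C5 and N8, and partner B is `[CH2:6]=[C:7](C)CC`, which bears C6 and C7. The whole reaction is `C[CH:5]=[N+:4]=[N-:8].CC[C:7](C)=[CH2:6]>>CC[C@:7]1(C)[C@@H:5](C)[N:4]=[N:8][CH2:6]1`. I read the drawing. C5-C7 forms. N8-C6 forms. The product is `CC[C@@:7]1(C)[CH2:6][N:8]=[N:4][C@@H:5]1C`, a ring of five atoms with a nitrogen-nitrogen double bond, and C7 carries four carbon neighbours in it. At the saddle point the reacting atoms form a ring of five atoms as well.

How long are the two new contacts there? I take carbon-carbon to begin with. The optimised saddle point has a C5-C7 distance of 2.29 Å at the transition state. The forecast of 2.45 Å for C5-C7 was 0.16 Å too long. Then the nitrogen end. Here I find an N8-C6 distance of 2.24 Å. On that second contact, the forecast of 2.15 Å for N8-C6 was 0.09 Å too short, which counts as a hit.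

Next question: how is the motion over the top shared out? The saddle point carries a single imaginary frequency of 447i cm-1. Within that mode, of the stretching of the two forming bonds in the imaginary mode, C5-C7 makes up 58%.

Now I need an energy, and a convention for it. I fix it once: unless something else is named, an energy here is a free energy (low modes after Grimme, 1 M) at B3LYP-D3(BJ)/def2-TZVP on geometries from B3LYP-D3(BJ)/def2-SVP in the gas phase, and a barrier is counted from the separated molecules. How high is the climb? I look at several methods side by side, and on the geometries optimised at B3LYP-D3(BJ)/def2-SVP, the saddle point's and those of the minima on both sides, the barrier in free energy (low modes after Grimme, 1 M) above the separated molecules in the gas phase comes to 27.5 kcal/mol at B3LYP-D3(BJ)/def2-SVP, 30.0 kcal/mol at M06-2X/6-311+G(d,p), 28.8 kcal/mol at M06-2X/6-31G(d), 32.9 kcal/mol at ωB97X-D/def2-TZVP and 30.0 kcal/mol at B3LYP-D3(BJ)/def2-TZVP. As for the height, the blind forecast of 31.0 kcal/mol for the barrier in free energy (low modes after Grimme, 1 M) above the separated molecules at B3LYP-D3(BJ)/def2-TZVP//B3LYP-D3(BJ)/def2-SVP in the gas phase was 1.0 kcal/mol too high, which counts as a hit. On the far side of the top the calculation gives a reaction energy in free energy (low modes after Grimme, 1 M) between the separate, relaxed molecules of the two sides at B3LYP-D3(BJ)/def2-TZVP//B3LYP-D3(BJ)/def2-SVP in the gas phase that comes to -10.6 kcal/mol.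

Last question: where on the path does the top sit? For that I need bond orders, and a word on what they mean: bond orders are Wiberg bond orders in the IAO basis and charges are IAO charges, at B3LYP-D3(BJ)/def2-SVP. I take both new bonds in one look, and the bond order of C5-C7 at the transition state, 0.34, and that of N8-C6, 0.33, are about the same. In terms of progress, the two forming bonds have made 34% of their change in bond order on average at the transition state. Regarding the position of the saddle point, the blind forecast that the transition state would be central does not hold: this is an early transition state. For steps of this kind the more reliable ωB97M-V/def2-TZVP puts the reaction energy about 11 kcal/mol lower than B3LYP-D3(BJ)/def2-TZVP does, which would make it about -22 kcal/mol in free energy for this step.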